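`Fc1cc(F)cc([C:2](=[CH2:1])/[CH:4]=[CH:8]\[CH3:3])c1`

H3-C1 forms and H3-C3 breaks in this reaction: `Fc1cc(F)cc([C:2](=[CH2:1])/[CH:4]=[CH:8]\[CH3:3])c1>>Fc1cc(F)cc(/[C:2]([CH3:1])=[CH:4]/[CH:8]=[CH2:3])c1`. As drawn, from left to right, this step is a [1,5]-sigmatropic hydrogen shift.

Take the starting material apart piece by piece. It is a five-carbon chain that runs C1, C2, C4, C8, C3, with a benzene ring attached at C2. C1 is a terminal methylene carbon, double-bonded to C2. C2 is joined by a single bond to C4, and C4 is double-bonded to C8. C8 carries C3, a methyl carbon, and H3 is one of the three hydrogens on that methyl. So the starting material holds two carbon-carbon double bonds with one single bond between them, and its chain ends in a methylene group on one side and a methyl group on the other. As drawn, C2 and C3 stand cis across C4-C8.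

Now the changes. H3 moves from C3 to C1, the other end of the chain: H3-C3 breaks and H3-C1 forms. The carbon chain stays in one piece, but each of its four carbon-carbon bonds changes. C3-C8 rises to a double bond. C4-C2 rises to a double bond. C8-C4 drops to a single bond. C2-C1 drops to a single bond.

The product again has two carbon-carbon double bonds with one single bond between them, now with the roles of the chain ends swapped. C3 is the terminal methylene carbon and C1 is the methyl carbon. As drawn, C1 and C8 stand cis across C4-C2.

What do the reacting atoms carry? The one substituent on the chain is the ring on C2, a phenyl ring with two fluorines. Each fluorine is meta to the ring carbon joined to C2, and the two are meta to each other. C4 and C8 each carry one hydrogen. C1 carries two hydrogens in the starting material and three in the product, and C3 carries three and then two. The ring stays on C2 throughout, so C2 stands next to the methylene end in the starting material and next to the methyl end in the product.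

A bond's progress is the share made of its change in Wiberg bond order from end to end of the path; the energies, electronic, in the gas phase, at B3LYP-D3(BJ)/def2-SVP, count from the minimum at the reactant end of the path. The barrier comes to 32.4 kcal/mol, the reaction energy to 0.0 kcal/mol. At the saddle point H3-C1 measures 1.43 Å (bond order 0.47) and H3-C3 measures 1.43 Å (bond order 0.46). There the two forming and breaking bonds have come 50% of their way on the mean; in its class, 508 steps computed alike, the median is 49% and eight of ten lie between 47% and 51%: this step lies at the upper edge of that span. Of these steps the half with a reaction energy of -3.4 kcal/mol or under has its saddle points at a median of 49%, the other half at 50%: in this class the two halves do not part clearly; this step is of the half with the higher reaction energies. Three classes computed alike, in the order of their median reaction energies, each with that median and with the median of how far the bonds have come at its saddle points: an addition of a singlet carbene to an alkyne (a cyclopropene forms), 45 steps: -66.8 kcal/mol, 26%; a [2+2] cycloaddition of two ketenes to a 4-alkylidene beta-lactone (the diketene type), 251 steps: -30.8 kcal/mol, 33%; this step's class, 508 steps: -3.4 kcal/mol, 49%.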